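`c1ccc(/[CH:7]=[CH:2]\[CH2:8][O:9][C:3]#[N:1])cc1`

The bond to make is N1-C7 and the bond to break is O9-C8 in this reaction: `c1ccc(/[CH:7]=[CH:2]\[CH2:8][O:9][C:3]#[N:1])cc1>>c1ccc([C@H:7]([N:1]=[C:3]=[O:9])[CH:2]=[CH2:8])cc1`. The step drawn here, read from left to right, is a [3,3]-sigmatropic rearrangement of an allylic cyanate or thiocyanate to an isocyanate or isothiocyanate. The reactant is an allylic cyanate with a phenyl ring at one end of its alkene. Read along its chain: N1 is triple-bonded to C3, C3 is singly bonded to O9, O9 to the methylene carbon C8, C8 to C2, and C2 is double-bonded to C7. C7 carries the phenyl ring and one hydrogen, C2 carries one hydrogen, and C8 carries two. As drawn, the phenyl ring and C8 lie on the same side of the C2-C7 double bond, which makes this a cis alkene. O9, C3 and N1 carry nothing beyond the chain, and the phenyl ring stays out of the list of bonds that change. One bond forms, one breaks, and four others change order. N1-C7 forms between the cyano nitrogen and the benzylic carbon, and O9-C8 breaks, which frees the oxygen from the allyl unit. C2-C7 drops to a single bond and C8-C2 rises to a double bond. C3-O9 rises to a double bond and N1-C3 drops to a double bond. The atoms involved are N1, C3, O9, C8, C2 and C7, and at the saddle point the reacting atoms form a ring of six. The product is an isocyanate: C7 is now a stereocentre bearing the phenyl ring, a hydrogen, N1 and a vinyl group that ends in the methylene carbon C8. The geometries come from B3LYP-D3(BJ)/def2-SVP; the barriers, electronic energies in the gas phase, count from the reactant at its lowest located minimum. This step's barrier is 16.9 kcal/mol at B3LYP/def2-SVP and 14.5 kcal/mol at B3LYP-D3(BJ)/def2-SVP: it moves by -2.4 kcal/mol. Eight of ten of the 165 steps of its class computed alike show a move between -2.7 kcal/mol and -0.8 kcal/mol, with a median of -1.8 kcal/mol: this step lies inside that span. The barrier at B3LYP/def2-SVP with the class's median added came within 1.0 kcal/mol of the barrier at B3LYP-D3(BJ)/def2-SVP in eight of ten or more of these steps: allow for as much on a next step of the class. For this step the sum is 15.1 kcal/mol and the barrier at B3LYP-D3(BJ)/def2-SVP 14.5 kcal/mol: 0.6 kcal/mol apart, within the allowance; taken as it is, the barrier at B3LYP/def2-SVP misses that at B3LYP-D3(BJ)/def2-SVP by 2.4 kcal/mol; this step is one of the 165 steps counted.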